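The reactant `C[CH:4]([C:9]#[C:3]N)[C:7](=O)[OH:5]` carries three groups on C4: a methyl group, the carboxylic acid group through C7, and the alkyne through C9. The far alkyne carbon, C3, bears an amino group. The acid hydrogen H5 sits on O5. The products are the allene `C[CH:4]=[C:9]=[CH:3]N` and carbon dioxide, `O=[C:7]=[O:5]`. Read off the drawings, C3-H5 forms, O5-H5 breaks and C4-C7 breaks. C7-O5 rises to a double bond, C4-C9 rises to a double bond, and the triple bond C9-C3 drops to a double bond. The atoms H5, O5, C7, C4, C9 and C3 make up a ring of six in the transition state.

What would one expect from these structures alone? The forecaster reasoned that no intermediate could exist on the way. It reasoned that a carboxylate fragment stripped of its hydrogen would have no resting point other than carbon dioxide, and that the hydrogen should already be landing on the alkyne once the carbon-carbon bond is gone. A single passage in one stage was therefore expected. On the height of the climb, the forecaster argued that the amino group would push electron density mainly onto the remote alkyne carbon, so that the carbon receiving the hydrogen would be the less willing partner. The forecaster thought that the release of carbon dioxide would nevertheless be a driving force, and that distorting the linear alkyne should add to the cost. The forecaster assumed that the hydrogen motion would run ahead of the heavy-atom cleavage. The transition state was expected to lie midway in overall progress.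

Two conventions are needed for following the path. For the energies, energies are given in electronic energy at B3LYP-D3(BJ)/def2-SVP in the gas phase, unless something else is named, and a barrier is counted from the minimum at the reactant end of the path. For the bonds, by bond order is meant the Wiberg bond order in the IAO basis, by charge the IAO charge.

The place to look at the start of the stretch is the hydrogen between its two partners, and the link from C4 to the carboxyl carbon. The calculation gives a point where, 3% into the stretch of the path in which the bonds change, the electronic energy at B3LYP-D3(BJ)/def2-SVP in the gas phase stands at 11.7 kcal/mol above the minimum at the reactant end of the path; C3-H5 is 1.80 Å long (bond order 0.07), O5-H5 is 1.00 Å long (0.75), C4-C7 is 1.62 Å long (0.86).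

The next thing to ask is where the top of the profile lies and how high it is. According to the calculation, the transition state lies at 38% of the stretch of the path in which the bonds change. The climb to it comes out as a barrier of 34.1 kcal/mol in electronic energy above the minimum at the reactant end of the path at B3LYP-D3(BJ)/def2-SVP in the gas phase. On the same geometries the calculation also gives a barrier of 40.8 kcal/mol in electronic energy above the minimum at the reactant end of the path at ωB97M-V/def2-TZVP//B3LYP-D3(BJ)/def2-SVP in the gas phase. On the height of the climb, the blind forecast of 33.0 kcal/mol for the barrier in electronic energy above the minimum at the reactant end of the path at B3LYP-D3(BJ)/def2-SVP in the gas phase came out 1.1 kcal/mol too low, which counts as a hit. On the position of the saddle point, the blind forecast that the transition state would be central holds: judged by how far the bond changes have come, the transition state is central.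

How do the hydrogen transfer and the carbon-carbon cleavage stand relative to each other? Three marks along the path speak to it: O5-H5 is half changed at 35% of the stretch of the path in which the bonds change, C3-H5 is half changed at 38% of that stretch, and C4-C7 is half changed at 43% of that stretch. In the calculation, at the transition state, O5-H5 is further along than C4-C7. On the sequence along the path, the blind forecast that O5-H5 would change before C4-C7 along the path has the numbers leaning in its favour: they put O5-H5 ahead, though not by enough on every measure for a firm call.

Beyond the saddle point, the thing to look at is the departing carbon dioxide and the hydrogen at its new carbon. The calculation gives a point where, 75% into the stretch of the path in which the bonds change, the electronic energy at B3LYP-D3(BJ)/def2-SVP in the gas phase stands at 16.7 kcal/mol above the minimum at the reactant end of the path; C3-H5 is 1.10 Å long (bond order 0.82), O5-H5 is 1.74 Å long (0.06), C4-C7 is 2.20 Å long (0.16).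

On the shape of the path as a whole, the blind forecast that the path would run in one stage holds: the path runs in one stage.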